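In the reactant `Fc1cc(F)cc([C@@H:6]2[CH:8]=[CH:4][CH:1]=[CH:7]2)c1` the five-membered ring has one saturated carbon, C6. It carries the hydrogen H6 and the difluorophenyl group, and its ring neighbours are C8 and C7. The other ring atoms, C8, C4, C1 and C7, make up a diene as drawn.

What has to happen? H6-C6 breaks and H6-C7 forms, so the hydrogen moves to the neighbouring ring carbon. In the drawn structures C6-C8 rises to a double bond and C8-C4 drops to a single bond. C4-C1 rises to a double bond and C1-C7 drops to a single bond. The product `Fc1cc(F)cc([C:6]2=[CH:8][CH:4]=[CH:1][CH2:7]2)c1` has the aryl group on a carbon of the diene, and C7 is now the saturated ring atom.

How high would the climb be, judged from the structures alone? The forecaster reasoned that the small ring keeps the two ends of the hydrogen shift close, and it thought that this should make the shift easy compared with open chains. It expected the aryl group to help the saddle point a little. The fluorine atoms, in the forecaster's view, would matter little. The barrier was expected close to that of the unsubstituted ring or just under it.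

Which side would lie deeper? The forecaster argued that only the product should join the aryl ring to the diene, and it expected this conjugation to put the product below the reactant.

An energy needs a convention: energies are given in electronic energy at ωB97M-V/def2-TZVP//B3LYP-D3(BJ)/def2-SVP in the gas phase, unless something else is named, and a barrier is counted from the reactant at its lowest located minimum. With that settled, the saddle point stands at a barrier in electronic energy above the reactant at its lowest located minimum at ωB97M-V/def2-TZVP//B3LYP-D3(BJ)/def2-SVP in the gas phase that comes to 24.1 kcal/mol. On this height, the blind forecast of 24.0 kcal/mol for the barrier in electronic energy above the reactant at its lowest located minimum at ωB97M-V/def2-TZVP//B3LYP-D3(BJ)/def2-SVP in the gas phase was 0.1 kcal/mol too low, which counts as a hit.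

From where else can one count? The path itself ends in a minimum on the reactant side, and from it the calculation finds a barrier in electronic energy above the minimum at the reactant end of the path at ωB97M-V/def2-TZVP//B3LYP-D3(BJ)/def2-SVP in the gas phase that comes to 24.2 kcal/mol.

What do the other kinds of energy do to the number? With vibrations included, going from electronic energy to electronic energy with zero-point energy at B3LYP-D3(BJ)/def2-SVP in the gas phase lowers the barrier, counted from the reactant at its lowest located minimum, by 2.3 kcal/mol. One kind further, going from electronic energy to enthalpy at B3LYP-D3(BJ)/def2-SVP in the gas phase lowers the barrier, counted from the reactant at its lowest located minimum, by 2.5 kcal/mol. The free energy follows as a barrier in free energy (harmonic, 1 atm) above the reactant at its lowest located minimum at ωB97M-V/def2-TZVP//B3LYP-D3(BJ)/def2-SVP in the gas phase that comes to 22.2 kcal/mol. Treating the low modes separately yields a barrier in free energy (low modes after Grimme, 1 atm) above the reactant at its lowest located minimum at ωB97M-V/def2-TZVP//B3LYP-D3(BJ)/def2-SVP in the gas phase that comes to 22.1 kcal/mol.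

The standard state of a free energy for dissolved species is a fixed concentration of one mole per litre in place of a fixed gas pressure. Quoted that way, this step has a barrier in free energy (low modes after Grimme, 1 M) above the reactant at its lowest located minimum at ωB97M-V/def2-TZVP//B3LYP-D3(BJ)/def2-SVP in the gas phase that comes to 22.1 kcal/mol.

The two sides remain to be compared, and the computed result is a reaction energy of -5.2 kcal/mol in electronic energy between the separate, relaxed molecules of the two sides at ωB97M-V/def2-TZVP//B3LYP-D3(BJ)/def2-SVP in the gas phase. The blind forecast of -3.5 kcal/mol for the reaction energy in electronic energy between the separate, relaxed molecules of the two sides at ωB97M-V/def2-TZVP//B3LYP-D3(BJ)/def2-SVP in the gas phase was 1.7 kcal/mol too high, which counts as a hit.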